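In `CCOC(=O)[C:6]1=[CH:9][CH:8]=[CH:4][C@@:3]1(C)[CH:1]=O>>CCOC(=O)[C@:6]1([CH:1]=O)[CH:9]=[CH:8][CH:4]=[C:3]1C`, C3 on the left carries a methyl group and a formyl group, and C1 is the carbon of that formyl group. C6, next to C3 in the ring, carries an ethyl ester group. The other ring atoms, C9, C8 and C4, each carry one hydrogen.

What is the molecule on the left? `CCOC(=O)[C:6]1=[CH:9][CH:8]=[CH:4][C@@:3]1(C)[CH:1]=O` is a ring of five carbon atoms with two double bonds, one between C6 and C9 and one between C8 and C4. C3 is the saturated ring carbon. Its four neighbours are all carbon atoms: C4, C6, the methyl carbon and C1. It is the one stereocentre of this structure.

What is the molecule on the right? `CCOC(=O)[C@:6]1([CH:1]=O)[CH:9]=[CH:8][CH:4]=[C:3]1C` has the same ring of five carbon atoms, again with two double bonds, now one between C9 and C8 and one between C4 and C3. The saturated ring carbon is now C6, and it carries both the ester group and the formyl group. It is the one stereocentre of this structure. C3 carries the methyl group and no other substituent.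

The step drawn here, read from left to right, is a [1,5]-sigmatropic shift of an acyl group around a cyclopentadiene ring.

Which bonds form and which break? One bond forms, C1-C6. One bond breaks, C1-C3. C1 keeps its oxygen and its hydrogen in both structures, so the formyl group passes as a unit from C3 to the neighbouring ring atom C6.

What becomes of the ring bonds? C3-C4 rises to a double bond, and C9-C8 rises to a double bond. C6-C9 drops to a single bond, and C8-C4 drops to a single bond. All four of these changes can be read from the two drawn structures.

What stands at the two ends of the shift? The carbon that gives up the formyl group, C3, bears the methyl group throughout. The carbon that receives it, C6, bears the ethyl ester group throughout. Neither of these two substituents changes its place in the step.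

A bond's progress is the share made of its change in Wiberg bond order from end to end of the path; the energies, electronic, in the gas phase, at B3LYP-D3(BJ)/def2-SVP, count from the minimum at the reactant end of the path.

This step's barrier is 22.8 kcal/mol and its reaction energy +5.5 kcal/mol.

The saddle point in numbers: C1-C6 1.92 Å (bond order 0.41) and C1-C3 1.97 Å (bond order 0.36).

On the mean the two forming and breaking bonds have come 53% of their way at the saddle point; the 97 steps of its class computed alike show a median of 50%, eight of ten between 48% and 52%: this step lies at the upper edge of that span, within a point of its end.

Halved at the median of their reaction energies, -1.7 kcal/mol, these steps show a median of 49% at the saddle points of the half with the lower reaction energies and of 50% in the other half: within a point of each other: in this class the two halves do not part; this step is of the half with the higher reaction energies.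

The 116 classes computed alike, cut in three by their median reaction energies: in the most downhill third (-107.7 kcal/mol to -31.9 kcal/mol) the classes' saddle points lie at a median of 27%, in the middle third at 40%, in the third at the uphill end (-6.0 kcal/mol to +37.8 kcal/mol) at 51%; this step's class, at -1.7 kcal/mol, is of the last third; for related steps textbooks know this direction, the more downhill the earlier the saddle point, as the Hammond postulate.

Within 2 points of the median of this step's class: there lie eight of ten or more of its steps, and so much a next step of the class has to allow for.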